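Cyclopropyl member: `FC(F)(F)[C:5]1=[CH:2][C@@H:1](C2CC2)[O:3]1>>FC(F)(F)[C:5](/[CH:2]=[CH:1]/C1CC1)=[O:3]`. Cyano member: `N#C[C@@H:1]1[CH:2]=[C:5](C(F)(F)F)[O:3]1>>N#C/[CH:1]=[CH:2]/[C:5](C(F)(F)F)=[O:3]`.

One class holds both reactions shown: taken from left to right as drawn, either one is a four-electron ring opening of a 2H-oxete.

One group is changed between the two: C1 carries a cyclopropyl group in the cyclopropyl member and a cyano group in the cyano member. Left-hand side of both: a four-membered ring of three carbons and one oxygen, with a trifluoromethyl group on one end of its carbon-carbon double bond. Ring connections by label: O3 is bonded to C1 and C5, C2 stands between C1 and C5, and the double bond joins C5 and C2. C1 is the saturated ring carbon, with one hydrogen and the changed group on it. Right-hand side of both: an open chain, with C2 between C1 and C5 and O3 as a carbonyl oxygen on C5.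

The bond changes are the same in both members. O3-C1 breaks. O3-C5 rises to a double bond, and so does C2-C1. C5-C2 drops to a single bond.

The changed group sits directly on C1 on both sides, an atom whose bonds change. On the left-hand side its neighbour C1 is bonded to O3; on the right-hand side C1 is one end of the C2-C1 double bond.

Both reaction energies are defined alike: the difference between the reactant and the product, each at its lowest located minimum, with the left-hand side subtracted; reaction energies are ranked with their signs, the more negative being the lower, and not ranked at 1.0 kcal/mol or less apart; the reaction energies compared are electronic ones, for the gas phase; reactants and products keep the structures optimised at B3LYP-D3(BJ)/def2-SVP, at whichever level their energy is computed.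

For the reaction energy at B3LYP/def2-SVP the calculation returns -30.5 kcal/mol for the cyclopropyl member and -32.7 kcal/mol for the cyano member: a difference of 2.2 kcal/mol, and the cyano member lies lower.

At B3LYP-D3(BJ)/def2-SVP the cyclopropyl member shows a reaction energy of -30.8 kcal/mol, the cyano member one of -33.2 kcal/mol: a difference of 2.4 kcal/mol, and the cyano member lies lower.

The cyano member's reaction energy less the cyclopropyl member's equals the energy of an exchange on paper, in which the cyano member's reaction runs forwards and the cyclopropyl member's backwards.

The shifts from B3LYP/def2-SVP to B3LYP-D3(BJ)/def2-SVP are -0.3 kcal/mol (the cyclopropyl member) and -0.5 kcal/mol (the cyano member); the difference reads -2.2 kcal/mol at B3LYP/def2-SVP and -2.4 kcal/mol at B3LYP-D3(BJ)/def2-SVP and so changes by 0.2 kcal/mol.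

From 264 reactions of this class 368 pairs were formed and counted: this change of level shifts a reaction energy by 0.6 kcal/mol and the difference within a pair by 0.3 kcal/mol, median sizes; in eight pairs out of ten the difference changes by at most 0.6 kcal/mol; a lower member is named at B3LYP/def2-SVP in 310 pairs; at B3LYP-D3(BJ)/def2-SVP that member stays lower in 297, gives way in none, and the call is too close in 13; that count includes this pair.

For a pair of the class that was not counted, no correction is applied: the difference at B3LYP/def2-SVP is taken over at B3LYP-D3(BJ)/def2-SVP, and eight times out of ten that misses by 0.6 kcal/mol or less; the lower member stays the lower in 297 of 310 pairs that can be ranked; single reaction energies are shifted at least twice as much, 0.6 kcal/mol against 0.3 kcal/mol in the median; what is measured is the change of level, not the error of either level.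

In this pair the difference changes by 0.2 kcal/mol, within the rule's 0.6 kcal/mol; and the cyano member keeps the lower reaction energy from B3LYP/def2-SVP to B3LYP-D3(BJ)/def2-SVP.

How often such an estimate holds was counted on some computed cases of the class; for further cases it may hold less often.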